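Bonds to make and break in `CC[CH:2]=[N+:8]=[N-:1].NC(=O)[CH:5]=[CH2:9]>>CC[C@@H:2]1[N:8]=[N:1][CH2:9][C@H:5]1C(N)=O`: C2-C5 forms and N1-C9 forms, and nothing breaks outright. Two further bonds change without coming apart: C2-N8 drops to a single bond, and C5-C9 drops to a single bond. Every atom of the two molecules ends up in the one product.

Who is who. On the left, the diazo compound has a chain of three atoms, C2, N8 and N1, with N8 in the middle. C2 holds the ethyl group and one hydrogen, N8 has the formal plus and N1 the formal minus. The other molecule is acrylamide: C9 is the methylene end, and C5 is the alkene carbon that holds the amide group and one hydrogen.

Now the pairing. C2 and N1 are the two ends of the chain, and each takes up one new bond. C5 and C9 take up one each as well. As drawn, C2 goes to the amide-bearing C5 and N1 goes to the methylene end C9: one new carbon-carbon bond, one new carbon-nitrogen bond.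

The product is a five-membered ring with its atoms in the order C2, N8, N1, C9, C5. The one double bond in that ring lies between N8 and N1, and neither nitrogen carries a formal charge any more. C2 and C5 are ring neighbours, with the ethyl group on C2 and the amide group on C5. Both carbons are stereocentres as drawn. C9 is now a ring methylene. The ethyl and amide groups have no bond on the list of changes.

At the transition state the reacting atoms form a ring of five atoms, and the amide carbonyl group is s-trans to the reacting C5-C9 double bond.

No structure was relaxed in a solvent: each number there rests on single points at the gas-phase geometries and is set against the gas phase; energies are electronic, at B3LYP-D3(BJ)/def2-SVP, the barrier counted from the complex of the two partners; 0.5 kcal/mol or less counts as about the same. The calculation gives this step a barrier of 12.0 kcal/mol in the gas phase. In kcal/mol, acetonitrile moves the barrier down 0.1 in the conductor-like model and 0.0 in SMD, toluene down 0.1 and up 0.1: none by more than 0.5, so all four count as about the same as in the gas phase. Charges are IAO charges. The labelled atoms are C2, N8 and N1 of the diazo chain and C5 and C9 of the alkene, and at them C2-C5 and N1-C9 form while C2-N8 and C5-C9 drop to a single bond. The labelled atoms bear 0.24 e less charge, whatever its sign, at the transition state than at the reactant end of the path. Take the 7,221 steps computed alike whose labelled atoms bear over 0.10 e less charge, signs aside, at the transition state: in every 100 of them acetonitrile in the conductor-like model lowers the barrier in 31, leaves it about the same in 37 and raises it in 32; this step is among the 37 with about the same barrier; in SMD acetonitrile leaves this step's barrier about the same.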